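`[CH2:5]=[CH2:8].O=[CH:1]O`

Today we keep one reaction and change one position: the group on C1. Four groups are tried there: hydroxy, hydroxyamino, hydrogen and methylamino. Take the hydroxy member as your model: `[CH2:5]=[CH2:8].O=[CH:1]O>>O=[C:1](O)[CH2:8][CH3:5]`.

What do all four share? In each, `[CH2:5]=[CH2:8]` meets a partner that has a carbon-oxygen double bond at C1 and a hydrogen, H1, on that same carbon. Two bonds form, C8-C1 and C5-H1, and one breaks, C1-H1, while C8-C5 drops to a single bond. Follow the atoms with your finger: H1 leaves C1 for C5, and C1 binds C8. The reacting atoms C1, H1, C5 and C8 form a ring of four atoms, and every member has this ring at its transition state.

Where, then, does the difference sit? Directly on C1, one of the reacting atoms, and outside that ring. Read the partners: `O=[CH:1]O`, `O=[CH:1]NO`, `[CH2:1]=O` and `CN[CH:1]=O`. You can sort them by the atom that the group joins to C1. In the hydroxy member it is oxygen, in the hydroxyamino and methylamino members it is nitrogen, and in the hydrogen member it is a second hydrogen. Two questions are open. How high is the climb for each group, and what changes along with it?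

Before any energy, one convention: unless something else is named, an energy here is an electronic energy at ωB97M-V/def2-TZVP on geometries from B3LYP-D3(BJ)/def2-SVP in the gas phase, and a barrier is counted from the complex of the two partners. How high are the four climbs? Lined up by the calculation, in rising order of the barrier in electronic energy above the complex of the two partners at ωB97M-V/def2-TZVP//B3LYP-D3(BJ)/def2-SVP in the gas phase: the hydrogen member, 49.3 kcal/mol; the hydroxyamino member, 73.6 kcal/mol; the methylamino member, 75.6 kcal/mol; the hydroxy member, 79.6 kcal/mol. Across the four groups you see a range of 30.3 kcal/mol between the lowest and the highest value of the barrier in electronic energy above the complex of the two partners at ωB97M-V/def2-TZVP//B3LYP-D3(BJ)/def2-SVP in the gas phase in the series.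

What is happening inside the ring at those saddle points? For this question, by bond order is meant the Wiberg bond order in the IAO basis, at B3LYP-D3(BJ)/def2-SVP. Take the partner `[CH2:1]=O`: C5-H1 has covered 26% of the way to its product bond order at the transition state of the hydrogen member, C8-C1 has covered 59% of the way to its product bond order, and C1-H1 has covered 34% of the way to its product bond order. Which bond has come furthest? C8-C1 is further along than C5-H1 at the transition state of the hydrogen member, and C8-C1 is further along than C1-H1 at the transition state of the hydrogen member. Does that carry over to the other groups? At the transition state of the hydroxy member, C8-C1 is further along than C5-H1, C8-C1 is further along than C5-H1 at the transition state of the hydroxyamino member, and C8-C1 is further along than C5-H1 at the transition state of the methylamino member.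

And where on the path do the saddle points stand? The transition state of the hydrogen member is early, and the transition state of the methylamino member is early. The transition state of the hydroxyamino member is central, and the transition state of the hydroxy member is central.

How evenly do the bonds change? The calculation finds a synchronicity of 0.76 at the transition state of the hydrogen member and a synchronicity of 0.78 at the transition state of the hydroxy member. Beside these stand a synchronicity of 0.79 at the transition state of the hydroxyamino member and a synchronicity of 0.79 at the transition state of the methylamino member.

Now the reaction energies. In rising order of the reaction energy in electronic energy between the minima at the two ends of the path at ωB97M-V/def2-TZVP//B3LYP-D3(BJ)/def2-SVP in the gas phase: the hydrogen member, -33.1 kcal/mol; the hydroxyamino member, -31.5 kcal/mol; the hydroxy member, -29.1 kcal/mol, and the methylamino member, -28.3 kcal/mol, about the same. Does the reaction energy go along with the barrier here?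

Among the four members, in every pair that differs in both, the lower barrier in electronic energy above the complex of the two partners at ωB97M-V/def2-TZVP//B3LYP-D3(BJ)/def2-SVP in the gas phase goes with the lower reaction energy between the minima at the two ends of the path; in one further pair the barrier differs though the reaction energy does not.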